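`Clc1ccc([C:8]#[N+:2][S-:4])cc1.C[C:9](C)=[CH2:5]`

We have two bonds to make, C8-C5 and S4-C9, and none to break outright. On the board the reaction as drawn is `Clc1ccc([C:8]#[N+:2][S-:4])cc1.C[C:9](C)=[CH2:5]>>C[C:9]1(C)[S:4][N:2]=[C:8](c2ccc(Cl)cc2)[CH2:5]1`. The step drawn here, read from left to right, is a 1,3-dipolar cycloaddition of a nitrile sulfide to an alkene.

Let us read the left-hand partner with care. In `Clc1ccc([C:8]#[N+:2][S-:4])cc1`, C8 carries the chlorophenyl ring and a triple bond to N2, N2 bears the formal positive charge, and S4, the terminal atom of that chain of three, bears the formal negative charge. The right-hand partner is `C[C:9](C)=[CH2:5]`: C5 is its methylene end, and C9 carries the two methyl groups.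

Now we join the ends on the board: C8 goes to C5, S4 goes to C9, and the atoms C8, N2, S4, C9 and C5 close up into a ring. The product `C[C:9]1(C)[CH2:5][C:8](c2ccc(Cl)cc2)=[N:2][S:4]1` has a five-membered ring, with the two methyl groups still on one carbon and the chlorophenyl ring still on the carbon that is double-bonded to nitrogen. C5-C9 drops to a single bond. In the drawing, C8-N2 is a triple bond on the left of the arrow and a double bond on the right. The formal charges are gone from the product.

We fix how we speak of the numbers as they go up. Barriers are counted from the complex of the two partners; unless something else is named they are given in electronic energy, in the gas phase, at B3LYP-D3(BJ)/def2-SVP. By bond order is meant the Wiberg bond order in the IAO basis, by charge the IAO charge.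

Then we follow the path from the reactant end, with our eyes on C8 and C5 and on S4 and C9. Where along the stretch of bond change does the transition state lie? The transition state comes at 31% of the stretch of the path in which the bonds change. Judged by how far the bond changes have come, the transition state is early. At the saddle point we put the ruler on C8 and C5, then on S4 and C9, and at 31% of the stretch of the path in which the bonds change the electronic energy at B3LYP-D3(BJ)/def2-SVP in the gas phase is 13.4 kcal/mol above the complex of the two partners, with C8-C5 at 2.23 Å (bond order 0.29), S4-C9 at 2.87 Å (0.20).

How high is the climb? The path carries a barrier in electronic energy above the complex of the two partners at B3LYP-D3(BJ)/def2-SVP in the gas phase that comes to 13.4 kcal/mol, and beside it stands a barrier in electronic energy above the complex of the two partners at ωB97M-V/def2-TZVP//B3LYP-D3(BJ)/def2-SVP in the gas phase that comes to 16.5 kcal/mol. The path runs in one stage.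

At the tail of that stretch we return to the same two pairs of atoms, C8 with C5 and S4 with C9: at 97% of the stretch of the path in which the bonds change the electronic energy at B3LYP-D3(BJ)/def2-SVP in the gas phase is 27.4 kcal/mol below the complex of the two partners, with C8-C5 at 1.55 Å (bond order 0.98), S4-C9 at 2.16 Å (0.82). The point at 97% of that stretch is not the path's end: its energy stands 9.4 kcal/mol above the minimum at the product end of the path. The calculation gives a reaction energy in electronic energy between the minima at the two ends of the path at B3LYP-D3(BJ)/def2-SVP in the gas phase that comes to -36.8 kcal/mol. With the geometries unchanged, a better level, ωB97M-V/def2-TZVP, gives this step a reaction energy of -46.4 kcal/mol.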